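How far apart do the two reacting carbons stand at the transition state of this step? We write it on the board as drawn: `[C:2]1(=[CH2:3])C(=O)O[C@H]2[C@@H]1[C@H](OC(=O)CCl)C([C@@H](C)CCCOC(C)=O)=C(C2)C.C[C:6](C)C>>C(CCOC(=O)C)[C@@H](C1[C@@H](OC(CCl)=O)[C@H]2[C@H](OC(=O)[C:2]2[CH2:3][C:6](C)(C)C)CC=1C)C`. The change drawn is an attack of a carbon radical on the methylene carbon of an alkene that bears a carbonyl group.

Let us read the structures. C3 is a methylene carbon carrying two hydrogens, doubly bonded to C2. C2 belongs to a five-membered ring that holds a ring oxygen and a carbonyl group, and the carbonyl carbon is bonded directly to C2. That ring is fused to a six-membered carbon ring. C6 is the central carbon of the tert-butyl radical and carries three methyl groups. The drawing has one new bond, C3-C6, and no bond breaks. C3-C2 becomes a single bond, and in the product C2 is the radical centre.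

So we have two questions about the transition state. How long is the forming bond there, and how long is C3-C2? The computation finds C3-C6 at 2.37 Å at the saddle and C3-C2 at 1.34 Å at the transition state. For comparison, we write down C3-C2 at 1.32 Å at the reactant end of the path and C3-C2 at 1.48 Å at the path's product end. The new bond shows C3-C6 at 1.55 Å at the path's product end.

What is the barrier, and where does the step finish? Before we answer, a word on the energies: gas-phase free energy (low modes treated after Grimme, 298 K, 1 atm) is meant, counted from the complex of the two partners. OrbMol v2 (a neural network potential) provided both geometries and energies. For these two partners, the computation returns a barrier that comes to 1.8 kcal/mol. For the whole step, we note a reaction energy that comes to -25.0 kcal/mol from one end of the path to the other. One conformer and arrangement of the partners was followed, and a lower one is not ruled out. The potential approximates ωB97M-V with def2-TZVPD.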